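`C(C(=O)O)Oc1cc(ccc1)-c1noc(-c2c[cH:9][c:10](-[c:2]3[c:8](ccc[cH:5]3)[CH3:3])[c:1]([CH2:4]OC)c2)n1`

A: A methoxymethyl arm on the ring of C10 and a methyl group on the ring of C2 sit by the moving bond in this molecule: `C(C(=O)O)Oc1cc(ccc1)-c1noc(-c2c[cH:9][c:10](-[c:2]3[c:8](ccc[cH:5]3)[CH3:3])[c:1]([CH2:4]OC)c2)n1`.

B: Of the four atoms beside the axis, C1 bears a methylene carbon, C9 bears a hydrogen, C8 bears a methyl group and C5 bears a hydrogen. The ring of C10 also carries, across from the joint, an oxadiazole that leads on to a further benzene ring with an oxyacetic acid arm. The ring of C2 carries nothing else.

A: The motion is the passage of two linked aromatic rings through a common plane.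

B: Which atoms meet on the way through?

A: Going through the plane brings C1 past C5 and C9 past C8.

B: Where do the figures for this passage come from?

A: Both geometries and energies were computed with a neural network potential, OrbMol v2.

B: How far does the joint turn along the path?

A: The twist about C10-C2 is about 85° in the first minimum, 2° at the transition state and about 75° in the second minimum. At the saddle point the torsion C1-C10-C2-C8 comes to 179°.

B: Does the joint itself give way, with the bond stretching and the angle opening?

A: C10-C2 moves from 1.49 Å in the first minimum to 1.51 Å in the transition structure and to 1.49 Å in the second minimum. The angle C1-C10-C2 runs from 121° in the first minimum to 126° at the saddle and to 122° in the second minimum.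

B: H4 sits on the methylene carbon and H3 on the methyl group. How near do they come to H5 and H9?

A: At the saddle point, where C1 meets C5, H4···H5 is down to 1.88 Å. Where C9 passes C8, H9···H3 closes to 1.88 Å in the transition structure.

B: What stands behind that model?

A: The potential aims to copy ωB97M-V/def2-TZVPD.

B: And what does the passage cost?

A: Counting starts at the starting form, in gas-phase electronic energy. The path climbs over a barrier of 18.1 kcal/mol. The barrier comes from a single initial conformer.

B: Where does the path end?

A: The end lies at 0.5 kcal/mol against the start, which counts as level.

B: Which passage stayed outside this count?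

A: A second flat form, C1 beside C8, was left out.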